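In `O=[C:2]=[CH:9]Br` the carbon C2 carries the terminal oxygen and is doubly bonded to C9, and C9 carries one bromine and one hydrogen. In `[O:1]=[CH:3]c1ccccc1Cl` the carbon C3 is doubly bonded to the oxygen O1 and carries one hydrogen and a phenyl ring, with a chlorine on the ring carbon next to the point of attachment. Each of the carbons C9 and C3 thus bears one hydrogen and one other group. The overall change is `O=[C:2]=[CH:9]Br.Clc1ccccc1[CH:3]=[O:1]>>O=[C:2]1[C@H:9](Br)[C@@H:3](c2ccccc2Cl)[O:1]1`. C9-C3 forms and C2-O1 forms, while C9-C2 drops to a single bond and C3-O1 drops to a single bond. The product is a four-membered lactone.

Both paths change the same four bonds. They go by the names of their products: the trans lactone path ends in `O=[C:2]1[O:1][C@H:3](c2ccccc2Cl)[C@H:9]1Br`, the cis lactone path in `O=[C:2]1[O:1][C@@H:3](c2ccccc2Cl)[C@H:9]1Br`. These two products differ in the relation across the ring between the bromine on C9 and the aryl ring on C3.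

The forecaster pictured the two molecules approaching crosswise with O1 leaning toward C2 and C9-C3 still long. The bromine on C9 would then be pushed outward from the aldehyde carbonyl and would end up on the same side as the aryl ring once the ring closed. The forecaster reasoned that the cis lactone would be reached this way. The trans arrangement would require the bromine to rotate into the region of the carbonyl oxygen. The forecaster thought that this would be costly since bromine and that oxygen were both electron-rich. The forecaster judged that the preference would be real but limited, since the bromine was of moderate size and the aryl ring could twist away. The forecaster expected that the cis lactone path would have the lower barrier and put a figure on the gap.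

What follows is electronic energy at ωB97M-V/def2-TZVP on geometries from B3LYP-D3(BJ)/def2-SVP in the gas phase wherever nothing else is named, with each barrier counted from the separated molecules. On the direction of the difference, the blind forecast that the cis lactone path would have the lower barrier does not hold: the barrier in electronic energy above the separated molecules at ωB97M-V/def2-TZVP//B3LYP-D3(BJ)/def2-SVP in the gas phase on the trans lactone path, 16.8 kcal/mol, is lower than that on the cis lactone path, 18.5 kcal/mol. The blind forecast of 1.5 kcal/mol for the gap by which the cis lactone path would lie below the other, both barriers taken in electronic energy above the separated molecules at ωB97M-V/def2-TZVP//B3LYP-D3(BJ)/def2-SVP in the gas phase, came out 3.2 kcal/mol too large.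

The trans lactone path is favoured over the cis lactone path, of the paths computed, and the barrier in electronic energy above the separated molecules at ωB97M-V/def2-TZVP//B3LYP-D3(BJ)/def2-SVP in the gas phase of the trans lactone path lies 1.7 kcal/mol below that of the cis lactone path. The products come next. For the two lactones, the reaction energy in electronic energy between the separate, relaxed molecules of the two sides at ωB97M-V/def2-TZVP//B3LYP-D3(BJ)/def2-SVP in the gas phase on the cis lactone path, -35.9 kcal/mol, and that on the trans lactone path, -35.7 kcal/mol, are about the same.

The transition states themselves are followed here through their bonds, and by bond order is meant the Wiberg bond order in the IAO basis, at B3LYP-D3(BJ)/def2-SVP. The transition state is early in both paths. The two paths are about the same in the mean share of their change in bond order that the two forming bonds have made and the share of its change in bond order that C9-C3 has made, all at the transition state. The bond to look at next is C2-O1: the share of its change in bond order that C2-O1 has made at the transition state of the cis lactone path, 47%, is smaller than that at the transition state of the trans lactone path, 56%. Within each path the two forming bonds can also be set against each other. At the transition state of the cis lactone path, C9-C3 is less advanced than C2-O1. At the transition state of the trans lactone path, C2-O1 is further along than C9-C3. The synchronicity of the two saddle points is the remaining measure of this kind: the synchronicity at the transition state of the trans lactone path, 0.55, is smaller than that at the transition state of the cis lactone path, 0.63.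

The two barriers can also be read with the method that supplied the geometries: the barrier in electronic energy above the separated molecules at B3LYP-D3(BJ)/def2-SVP in the gas phase on the cis lactone path, 12.9 kcal/mol, is higher than that on the trans lactone path, 10.1 kcal/mol.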